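At the reactant end of the path stands `[CH2:3]=[CH:1][C@H:8](CC)[S:6][C:5]#[N:7]`, an open chain with one stereocentre at C8, and the step runs as `CC[C@@H:8]([CH:1]=[CH2:3])[S:6][C:5]#[N:7]>>CC/[CH:8]=[CH:1]/[CH2:3][N:7]=[C:5]=[S:6]`. The step drawn here, read from left to right, is a [3,3]-sigmatropic rearrangement of an allylic cyanate or thiocyanate to an isocyanate or isothiocyanate. Reading the labelled structures atom by atom lays out what has to change. In the reactant, C8 carries an ethyl group, a hydrogen, the sulfur S6 and the vinyl carbon C1; C1 is doubly bonded to the terminal methylene carbon C3; S6 is joined to C5, and C5 is triply bonded to N7. In the product, C3 carries N7, the carbon-carbon double bond lies between C8 and C1, and C5 stands between N7 and S6 with a double bond to each. One bond forms and one breaks: N7-C3 is the new bond, and S6-C8 is lost. Around them, the drawing rearranges the rest: C8-C1 rises to a double bond, C1-C3 drops to a single bond, C5-S6 rises to a double bond, and the triple bond N7-C5 becomes a double bond. No bond of the ethyl group changes as drawn. N7, C5, S6, C8, C1 and C3 are the reacting atoms, and at the transition state they form a ring of six atoms. What remains open is how high the path climbs, where its transition state lies and in which sequence N7-C3 and S6-C8 change.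

The setting, unless another is named: electronic energy, B3LYP-D3(BJ)/def2-SVP, the gas phase; a barrier is measured from the minimum at the reactant end of the path. By bond order is meant the Wiberg bond order in the IAO basis, by charge the IAO charge. Attention goes to N7 and C3 and to S6 and C8. For these two pairs, at 1% of the stretch of the path in which the bonds change the electronic energy at B3LYP-D3(BJ)/def2-SVP in the gas phase is 4.8 kcal/mol above the minimum at the reactant end of the path, with N7-C3 at 2.87 Å (bond order 0.02), S6-C8 at 2.00 Å (0.82).

How high does the path go? The calculation gives a 16.7 kcal/mol barrier above the minimum at the reactant end of the path, in electronic energy at B3LYP-D3(BJ)/def2-SVP in the gas phase. Beside it stands a 25.4 kcal/mol barrier above the minimum at the reactant end of the path, in electronic energy at ωB97M-V/def2-TZVP//B3LYP-D3(BJ)/def2-SVP in the gas phase. Where does the transition state lie? 49% of the stretch of the path in which the bonds change lies before the transition state. Judged by how far the bond changes have come at the transition state, 48% on average (under 40% early, over 60% late), the transition state is central; the per cent of the stretch says where it lies on the way, which is another measure.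

Do N7-C3 and S6-C8 change together or one after the other? Along the path N7-C3 lags behind S6-C8. In figures, S6-C8 reaches half of its change at 36% of the stretch of the path in which the bonds change, and N7-C3 reaches half of its change at 61% of that stretch. The path runs in one stage. Which of the two has come further at the transition state? At the transition state, N7-C3 is less advanced than S6-C8.

On the product side of the transition state, the atoms to look at are again N7, C3, S6 and C8: at 98% of the stretch of the path in which the bonds change the electronic energy at B3LYP-D3(BJ)/def2-SVP in the gas phase is 1.2 kcal/mol below the minimum at the reactant end of the path, with N7-C3 at 1.50 Å (bond order 0.90), S6-C8 at 3.13 Å (0.02). The point at 98% of that stretch is not the path's end: its energy stands 10.7 kcal/mol above the minimum at the product end of the path. The step comes out with a reaction energy of -11.9 kcal/mol between the minima at the two ends of the path, in electronic energy at B3LYP-D3(BJ)/def2-SVP in the gas phase. This step's reaction energy is better taken from ωB97M-V/def2-TZVP, which on the same geometries gives -3.9 kcal/mol.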